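The forecaster thought at once of a four-centre swap of carbon-carbon bonds when it saw `CCC(=O)C(C)C=O` set beside `CC=C=O` and `CCC=O`. The drawing itself says what has to happen. In the labelled form `C[CH2:4][C:1](=O)[CH:7](C)[CH:8]=O`, the ethyl group hangs on the ketone carbon C1 through its methylene carbon C4, and the carbon next door, C7, carries a methyl group and the formyl carbon C8. To reach the products, C4-C1 breaks, C7-C8 breaks, and C4-C8 forms, so that the ethyl group ends up on the formyl carbon. What is left of the ketone keeps its oxygen, and C7-C1 rises to a double bond. The four reacting atoms C4, C1, C7 and C8 make up a ring of four at the transition state.

The forecaster reasoned that a thermal exchange of single bonds around so small a ring gets no orbital help, so the barrier should be very high. It thought that the two carbonyl groups would ease things only slightly, through the oxygen lone pair of the forming product and through conjugation developing along C7-C1. The forecaster argued that a saturated alkyl group, moving over like a carbanion, would have no good way to bridge its old and its new partner. From this it expected a long contact between C4 and C8 at the saddle point, since it pictured alkyl migration to a carbonyl carbon as an open affair. It also expected C7-C8 to be strongly stretched there. The forecaster judged that bond breaking and bond making would both be partway through, and it concluded that the transition state would be central.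

Now to the optimised saddle point, taking the geometry bond by bond. The new bond comes in at a C4-C8 distance of 1.91 Å at the transition state, on its way to a C4-C8 distance of 1.51 Å at the product end of the path. For this contact, the blind forecast of 2.15 Å for C4-C8 at the transition state came out 0.24 Å too long. The bond from C7 to the formyl carbon starts from a C7-C8 distance of 1.52 Å at the reactant end of the path and stands at a C7-C8 distance of 1.66 Å at the transition state. The forecast of 2.05 Å for C7-C8 came out 0.39 Å too long. The third bond of the set, the one that ties the ethyl group to the ketone carbon, goes from a C4-C1 distance of 1.52 Å at the reactant end of the path to a C4-C1 distance of 2.29 Å at the transition state.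

Lengths alone do not tell how much bonding is left, and for that the bond orders are the thing to look at; by bond order is meant the Wiberg bond order in the IAO basis, by charge the IAO charge, at B3LYP-D3(BJ)/def2-SVP. In these terms, C4-C1 has made 76% of its change in bond order at the transition state, and C4-C8 has made 54% of its change in bond order. By the same count, C7-C8 has made 25% of its change in bond order. The backbone bond C7-C1 shows a C7-C1 bond order of 1.15. As for the sequence of events, along the path C4-C1 changes before C7-C8, and along the path C7-C8 lags behind C4-C8. The saddle point has a single imaginary frequency of 654i cm-1, and of the stretching of the three forming and breaking bonds in the imaginary mode, C4-C8 makes up 53%. Averaged over the set, the three forming and breaking bonds have made 52% of their change in bond order on average at the transition state. On where the saddle point lies between the two ends, the blind forecast that the transition state would be central holds: the saddle point is central.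

The migrating carbon is worth a glance too. C4 carries a charge of -0.28 e on C4 at the reactant end of the path and a charge of -0.37 e on C4 at the transition state, while the ketone carbon it leaves has a charge of 0.38 e on C1 at the reactant end of the path and a charge of 0.51 e on C1 at the transition state.

That leaves the cost of the whole move. A word on conventions: what follows is electronic energy at ωB97M-V/def2-TZVP on geometries from B3LYP-D3(BJ)/def2-SVP in the gas phase wherever nothing else is named, with each barrier counted from the minimum at the reactant end of the path. Between the two ends, the calculation finds a reaction energy in electronic energy between the minima at the two ends of the path at ωB97M-V/def2-TZVP//B3LYP-D3(BJ)/def2-SVP in the gas phase that comes to 23.9 kcal/mol. For the climb itself, on the geometries optimised at B3LYP-D3(BJ)/def2-SVP, the saddle point's and those of the minima on both sides, the barrier in electronic energy above the minimum at the reactant end of the path in the gas phase comes to 83.2 kcal/mol at B3LYP-D3(BJ)/def2-SVP, 83.2 kcal/mol at M06-2X/def2-TZVP and 83.7 kcal/mol at ωB97M-V/def2-TZVP. Against that last value, the blind forecast of 68.0 kcal/mol for the barrier in electronic energy above the minimum at the reactant end of the path at ωB97M-V/def2-TZVP//B3LYP-D3(BJ)/def2-SVP in the gas phase came out 15.7 kcal/mol too low.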